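`Cn1[cH:5][cH:4][cH:3][c:6]1O`

Which bonds have to be made and broken among C3, C4, C5 and C6 in `Cn1[cH:5][cH:4][cH:3][c:6]1O>>CN1[C@@H:5]2[CH:4]=[CH:3][C@:6]12O`? In this step, as in every member of its class, a carbon-carbon bond forms, an aromatic carbon-carbon bond becomes a double bond, two aromatic carbon-carbon bonds become single bonds and two aromatic carbon-nitrogen bonds become single bonds; the members are steps that start from one molecule, all from two public data sets and recomputed here. In the steps of one class the same bonds change and the same ones share an atom; the members have at most 9 non-hydrogen atoms.

Now look at the molecule you start from. It is a pyrrole, a five-membered aromatic ring made of the nitrogen, C5, C4, C3 and C6, with a methyl group on the nitrogen. What sits at the reacting atoms? C6 carries a hydroxy group, and C5, C4 and C3 carry one hydrogen each. Draw the ring with its two double bonds at C5-C4 and C3-C6, and you have C4-C3 as the single bond between them. The nitrogen is bound to both C5 and C6, so these two carbons are its ring neighbours. C5-C6 forms across the ring. What happens to the other ring bonds? C5-C4 drops to a single bond, C3-C6 drops to a single bond, and C4-C3 rises to a double bond. What do you get? The product is bicyclic: a four-membered carbon ring of C5, C4, C3 and C6 shares the new C5-C6 bond with a three-membered ring of the nitrogen, C5 and C6. C6 now bears the hydroxy group, the nitrogen, C3 and C5; C5 bears its hydrogen, the nitrogen, C4 and C6.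

Both barriers count from the minimum at the reactant end of the path, at B3LYP-D3(BJ)/def2-SVP in the gas phase, with geometries and harmonic frequencies of that level; in this class one molecule passes through the saddle point. No vibration is ever at rest; what all of them keep at absolute zero is the zero-point energy, and its change enters the barrier. With zero-point energy the barrier of this step reads 96.9 kcal/mol, in electronic energy 99.8 kcal/mol: they differ by the correction, -2.9 kcal/mol. -2.4 kcal/mol is the median correction over 58 of the class's steps, and -2.9 kcal/mol to -1.6 kcal/mol holds four in five of them; the step told here lies at the lower end of that range. For a further step of the class: its electronic barrier less 2.4 kcal/mol, margin 0.8 kcal/mol: enough in at least four of five counted steps. Tried on this step: 99.8 kcal/mol with 2.4 kcal/mol taken off comes to 97.4 kcal/mol; the calculation gives 96.9 kcal/mol: 0.5 kcal/mol off, inside the margin.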